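Which bonds have to be made and which broken in `FC(F)(F)[C:2]#[N+:9][O-:4].C/[CH:1]=[N:6]/c1ccccc1>>C[C@@H:1]1[O:4][N:9]=[C:2](C(F)(F)F)[N:6]1c1ccccc1`? The step drawn here, read from left to right, is a 1,3-dipolar cycloaddition of a nitrile oxide to an imine. Two bonds form, C2-N6 and O4-C1, and no bond between two atoms is lost outright. What do you start from on the left? One molecule is the nitrile oxide `[O-:4][N+:9]#[C:2]C(F)(F)F`, in which C2 carries a trifluoromethyl group and is triple-bonded to N9, while N9 holds a formal plus charge and O4 a formal minus charge. The other is the imine `C/[CH:1]=[N:6]/c1ccccc1`, whose carbon, C1, carries a methyl group and whose nitrogen, N6, carries a phenyl ring. What do you have on the right? You have a single molecule, `C[C@@H:1]1[O:4][N:9]=[C:2](C(F)(F)F)[N:6]1c1ccccc1`, with a ring of five atoms running C1, O4, N9, C2, N6 and back to C1. Which atoms does each new bond join? C2-N6 joins the carbon of the nitrile oxide to the nitrogen of the imine. O4-C1 joins the oxygen of the nitrile oxide to the carbon of the imine. And what becomes of the old multiple bonds? C2-N9 drops to a double bond, and N6-C1 drops to a single bond. Now look at the formal charges: the product is drawn with none on N9 or O4. C1 is a stereocentre in the product, and the drawing gives it one configuration. The class is one in which two molecules become one; the two reaction energies told here are taken between the separate, relaxed molecules of the two sides, as the product side's energy less the reactant side's; geometries, harmonic frequencies and energies are all computed at B3LYP-D3(BJ)/def2-SVP in the gas phase. The correction of this step is +3.8 kcal/mol: its reaction energy is -43.3 kcal/mol in electronic energy and -39.5 kcal/mol with zero-point energy. The correction is a change in zero-point energy, the energy that every vibration keeps even at absolute zero: two molecules end as one, so free motion has turned into further vibrations, and the product side holds more zero-point energy. Class aside, over 22,029 computed steps in which two molecules become one, none larger than 28 non-hydrogen atoms, the corrections have their median at +4.5 kcal/mol; +3.4 kcal/mol to +5.6 kcal/mol holds four in five; for a step whose class is not counted, that gives: electronic reaction energy plus 4.5 kcal/mol, margin 1.1 kcal/mol. That margin comes from the classes counted, most of them cycloadditions, and holds less often outside them. The 74 steps counted for this class have their median correction at +4.1 kcal/mol, and four in five of the corrections lie between +3.5 kcal/mol and +5.0 kcal/mol; the step told here stands inside that range. The reaction energy with zero-point energy of a further step of this class is estimated by its electronic reaction energy plus 4.1 kcal/mol, the margin being 0.9 kcal/mol, as far as that range reaches from the median; both margins are on the correction between the two kinds of energy, neither on the level's own error. This step by the coarser rule: -38.8 kcal/mol, against -39.5 kcal/mol from the calculation, a gap of 0.7 kcal/mol, inside that rule's margin of 1.1 kcal/mol. The class's rule yields -43.3 kcal/mol plus 4.1 kcal/mol, that is -39.2 kcal/mol, and leaves 0.3 kcal/mol to the computed -39.5 kcal/mol: inside the class's margin of 0.9 kcal/mol; the nearer estimate is the class's.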